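I start with the drawing: `C[Si](C)(C)[N:2]=[N+:1]=[N-:4].C/[CH:8]=[CH:5]\CC#N>>C[Si](C)(C)[N:2]1[N:1]=[N:4][C@@H:8](C)[C@H:5]1CC#N`. The silyl group sits on N2, with three methyl groups on its silicon. N1 stands in the middle of the azide chain and N4 at its open end, with nothing attached. Across from them lies the double bond C5-C8. C8 carries a methyl group. C5 carries a methylene, and that methylene carries the cyano group. As drawn, from left to right, this step is a 1,3-dipolar cycloaddition of an azide to an alkene. I commit to the bonds. N2-C5 forms. N4-C8 forms. C5-C8 drops to a single bond, and N2-N1 drops to a single bond. Reading the product, I count a ring of five atoms: N2, N1, N4, C8, C5.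

How high is the climb? The forecaster reasoned that the methylene would insulate the cyano group from C5. It thought the methyl group on C8 would be weakly donating. It thought the silyl group would make N4 somewhat more nucleophilic. The forecaster judged that the frontier-orbital match would be poor on both sides. It expected a sluggish alkene and a barrier to go with it. And the energy of the whole step? The forecaster reasoned that two new sigma bonds would pay for the lost pi bonds. It expected the product to lie below the reactants, with the azo linkage keeping some of the gain back.

Now I fix the terms of the count: the level is ωB97M-V/def2-TZVP//B3LYP-D3(BJ)/def2-SVP in the gas phase, the energies are given in electronic energy and a barrier is counted from the separated molecules, unless something else is named. Here the calculation lands on a barrier of 21.6 kcal/mol in electronic energy above the separated molecules at ωB97M-V/def2-TZVP//B3LYP-D3(BJ)/def2-SVP in the gas phase. The blind forecast of 24.0 kcal/mol for the barrier in electronic energy above the separated molecules at ωB97M-V/def2-TZVP//B3LYP-D3(BJ)/def2-SVP in the gas phase turned out 2.4 kcal/mol too high.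

I have counted from the separated molecules. The partners also form a complex, and that minimum is a second place to start. The climb then comes out as a barrier of 27.8 kcal/mol in electronic energy above the complex of the two partners at ωB97M-V/def2-TZVP//B3LYP-D3(BJ)/def2-SVP in the gas phase. How far apart do the two zeros lie? Counted from the complex of the two partners the barrier in electronic energy at B3LYP-D3(BJ)/def2-SVP in the gas phase is 8.6 kcal/mol higher than counted from the separated molecules. One caution: in a basis of this size each partner borrows the other's basis functions once the two are close, which lowers the complex and the transition state by a few kcal/mol against the separated molecules (basis-set superposition).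

Now I turn to the method. What does each functional give? Keeping the structures of the saddle point and of the minima on both sides as B3LYP-D3(BJ)/def2-SVP gave them, the barrier in electronic energy above the separated molecules in the gas phase is 14.8 kcal/mol at B3LYP-D3(BJ)/def2-SVP, 24.9 kcal/mol at B3LYP/6-31G(d), 15.0 kcal/mol at PBE0-D3(BJ)/def2-SVP, 24.3 kcal/mol at ωB97X-D/def2-TZVP and 21.6 kcal/mol at ωB97M-V/def2-TZVP. I take the shifts one at a time. To begin, going from B3LYP-D3(BJ)/def2-SVP to B3LYP/6-31G(d)//B3LYP-D3(BJ)/def2-SVP, in electronic energy in the gas phase, raises the barrier, counted from the separated molecules, by 10.1 kcal/mol. Next, going from B3LYP-D3(BJ)/def2-SVP to ωB97X-D/def2-TZVP//B3LYP-D3(BJ)/def2-SVP, in electronic energy in the gas phase, raises the barrier, counted from the separated molecules, by 9.5 kcal/mol. Then, going from B3LYP-D3(BJ)/def2-SVP to PBE0-D3(BJ)/def2-SVP//B3LYP-D3(BJ)/def2-SVP, in electronic energy in the gas phase, moves the barrier, counted from the separated molecules, by 0.2 kcal/mol: the two values count as about the same.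

That leaves where the step leads. The path ends with a reaction energy that comes to -18.5 kcal/mol in electronic energy between the minima at the two ends of the path at ωB97M-V/def2-TZVP//B3LYP-D3(BJ)/def2-SVP in the gas phase. I note a reaction energy that comes to -13.8 kcal/mol in electronic energy between the minima at the two ends of the path at B3LYP-D3(BJ)/def2-SVP in the gas phase. I also record a reaction energy that comes to -26.2 kcal/mol in electronic energy between the separate, relaxed molecules of the two sides at ωB97M-V/def2-TZVP//B3LYP-D3(BJ)/def2-SVP in the gas phase. The blind forecast of -20.0 kcal/mol for the reaction energy in electronic energy between the separate, relaxed molecules of the two sides at ωB97M-V/def2-TZVP//B3LYP-D3(BJ)/def2-SVP in the gas phase turned out 6.2 kcal/mol too high.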